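Which groups sit on or next to the reacting atoms in `Clc1cccc(-c2ccc[n:1][c:8]2[N:6]=[N+:3]=[N-:2])c1>>Clc1cccc(-c2ccc[n:1]3[n:2][n:3][n:6][c:8]23)c1`? As drawn, from left to right, this step is an azide-tetrazole ring closure.

The reactant is a pyridine ring with two substituents on neighbouring carbons. C8 stands directly beside the ring nitrogen N1 and carries the azide group through N6. The ring carbon on the other side of C8 carries a phenyl ring, and that phenyl ring has a chlorine meta to the link between the two rings. N1 bears no substituent and is bonded to its two ring neighbours alone.

How is the azide group built? It is a chain of three nitrogens: N6 is bonded to C8, N3 stands in the middle with a formal positive charge, and N2 stands at the end with a formal negative charge.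

Which atoms are joined in this step? The chain end N2 meets the ring nitrogen N1: N1-N2 forms, and it is the one new bond of the step. C8-N6 gains double-bond character. Nothing breaks, and the chain stays whole, with N2 still bonded to N3. The chlorine and the phenyl ring stand outside the bonds that change.

What is new in the product? It holds a new five-membered ring of four nitrogens and one carbon, fused to the six-membered ring. N1 now bears three ring bonds, one of them to N2. The formal charges of the azide group are gone from the drawing.

Both barriers are electronic energies in the gas phase, counted from the reactant at its lowest located minimum, on geometries from B3LYP-D3(BJ)/def2-SVP. This step's barrier reads 20.1 kcal/mol at B3LYP/def2-SVP and 19.5 kcal/mol at B3LYP-D3(BJ)/def2-SVP, a move by -0.6 kcal/mol. For that change the class's median is -0.6 kcal/mol over 355 steps computed alike; eight of ten lie between -1.0 kcal/mol and -0.5 kcal/mol; this step lies inside that span. The barrier at B3LYP/def2-SVP with the class's median added came within 0.4 kcal/mol of the barrier at B3LYP-D3(BJ)/def2-SVP in eight of ten or more of these steps: allow for as much on a next step of the class. Held against this step: the sum, 19.5 kcal/mol, lies 0.0 kcal/mol from the barrier at B3LYP-D3(BJ)/def2-SVP, 19.5 kcal/mol: inside the allowance.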